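`[CH2:3]=[O+:9][O-:8].Fc1cccc([CH:4]=[CH2:6])c1`

C3-C6 and O8-C4 are the two bonds to be made in `[CH2:3]=[O+:9][O-:8].Fc1cccc([CH:4]=[CH2:6])c1>>Fc1cccc([C@H:4]2[O:8][O:9][CH2:3][CH2:6]2)c1`. The step drawn here, read from left to right, is a 1,3-dipolar cycloaddition of a carbonyl oxide to an alkene.

Does any bond break outright? None does as drawn: C3-O9 drops to a single bond, and C6-C4 drops to a single bond.

What stands on the left? `[CH2:3]=[O+:9][O-:8]` is the carbonyl oxide. Its C3 is a methylene carbon, with two hydrogens, double-bonded to O9; O9 carries the positive formal charge, and O8, bonded to O9, carries the negative one. `[CH2:6]=[CH:4]c1cccc(F)c1` is the alkene. Its double bond joins C6, a methylene end, to C4, which bears one hydrogen and a benzene ring. That ring carries fluorine meta to C4.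

Which ends are paired? The carbon of the carbonyl oxide is paired with the methylene end of the alkene, and the negatively charged oxygen with the carbon that bears the ring.

What stands on the right? `Fc1cccc([C@@H:4]2[CH2:6][CH2:3][O:9][O:8]2)c1` is one molecule with no formal charge on any atom, built around a saturated five-membered ring of C4, O8, O9, C3 and C6. C4 is drawn as a stereocentre.

Electronic energies in the gas phase are used throughout; reaction energies are differences between the separate, relaxed molecules of the two sides; one set of geometries, optimised at B3LYP-D3(BJ)/def2-SVP, serves both levels. This step's reaction energy is -61.3 kcal/mol at B3LYP/def2-SVP and -65.9 kcal/mol at B3LYP-D3(BJ)/def2-SVP: a shift of -4.6 kcal/mol. In this class, with 241 steps counted, the shift has a median of -5.2 kcal/mol, eight of ten from -6.5 kcal/mol to -4.5 kcal/mol; among those counted, this step lies inside that span. On a further step of the class, the class's rule gives that step's reaction energy at B3LYP-D3(BJ)/def2-SVP as the one at B3LYP/def2-SVP less 5.2 kcal/mol, give or take 1.3 kcal/mol (how far that span reaches from its median); what the margin covers is the shift's spread among the counted steps, not the error of either level. Applied to this step, the rule turns -61.3 kcal/mol into -66.5 kcal/mol (less 5.2 kcal/mol); at B3LYP-D3(BJ)/def2-SVP the calculation gives -65.9 kcal/mol, 0.6 kcal/mol away, inside the margin.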